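`CC[C:9]1=[CH:5][CH2:7][S:3](=O)(=O)[C@H:6]1C`

An ethyl group sits on C9, a methyl group and one hydrogen sit on C6, and two oxygens sit on S3. C7 is a methylene group and C5 carries one hydrogen. These five atoms make up a five-membered ring, in which S3 stands between C6 and C7 and a double bond joins C9 to C5. C6 is the one stereocentre drawn in the ring, and C9 has no hydrogen of its own.

The step as drawn is `CC[C:9]1=[CH:5][CH2:7][S:3](=O)(=O)[C@H:6]1C>>CC/[C:9]([CH:5]=[CH2:7])=[CH:6]/C.O=[S:3]=O`.

As drawn, from left to right, this step is a cheletropic loss of sulfur dioxide from a 3-sulfolene to a diene.

Which bonds have to change? C7-S3 and C6-S3 both break, and the sulfur leaves with its two oxygens as `O=S=O`. That leaves the carbon chain of `[CH2:7]=[CH:5]/[C:9](=[CH:6]\C)CC`. C7-C5 rises to a double bond, C9-C6 rises to a double bond, and C5-C9 drops to a single bond. No new link between atoms is drawn on the right: these three changes are changes of order among carbons already bonded.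

What should one expect from these structures alone? The forecaster pictured the two electrons left on the carbons joining the ring double bond to give a conjugated diene. The forecaster reasoned that the sulfone group should be a good leaving unit and that the sulfur should be able to depart by a symmetry-allowed path. From these points it guessed a figure for the barrier.

The two breaking bonds were expected to differ. The forecaster reasoned that C6-S3 would stretch ahead of C7-S3 because a bond to the more substituted carbon should be weaker. The forecaster argued that the methyl group on C6 should stabilise the developing character at that end better than the unsubstituted C7 could. The forecaster thought, probably mistakenly, that the ethyl group on C9 should add slightly to this effect on the C6 side (C9 is the middle carbon of the allyl unit left by breaking C6-S3, where an alkyl group helps little). Even so, the forecaster expected a single transition state and no intermediate.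

And where should the transition state lie? The forecaster thought that the loss of so stable a small molecule should pull it toward the reactant. Both bonds would still have to lengthen appreciably to reach it. The forecaster concluded that the transition state would be central.

Now to the calculation. Energies are given in electronic energy at B3LYP-D3(BJ)/def2-SVP in the gas phase, unless something else is named, and a barrier is counted from the minimum at the reactant end of the path. By bond order is meant the Wiberg bond order in the IAO basis, by charge the IAO charge.

What do the two carbon-sulfur bonds look like on the way up? At 23% of the stretch of the path in which the bonds change the electronic energy at B3LYP-D3(BJ)/def2-SVP in the gas phase is 15.0 kcal/mol above the minimum at the reactant end of the path, with C7-S3 at 2.13 Å (bond order 0.56), C6-S3 at 1.98 Å (0.63).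

How high is the top of the climb? The climb comes out as a 23.1 kcal/mol barrier in electronic energy above the minimum at the reactant end of the path at B3LYP-D3(BJ)/def2-SVP in the gas phase. Beside it stands a 38.8 kcal/mol barrier in electronic energy above the minimum at the reactant end of the path at ωB97M-V/def2-TZVP//B3LYP-D3(BJ)/def2-SVP in the gas phase. The blind forecast of 29.0 kcal/mol for the barrier in electronic energy above the minimum at the reactant end of the path at B3LYP-D3(BJ)/def2-SVP in the gas phase was 5.9 kcal/mol too high.

Where on the path does that top lie? The transition state lies at 53% of the stretch of the path in which the bonds change. The pair of carbon-sulfur bonds is again the thing to look at in the molecule at this place. At 53% of the stretch of the path in which the bonds change the electronic energy at B3LYP-D3(BJ)/def2-SVP in the gas phase is 23.1 kcal/mol above the minimum at the reactant end of the path, with C7-S3 at 2.46 Å (bond order 0.28), C6-S3 at 2.24 Å (0.38). The blind forecast that the transition state would be central holds: judged by how far the bond changes have come, the transition state is central.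

How many stages does the path have? The forecast that the path would run in one stage holds: the path runs in one stage.

Do the two carbon-sulfur bonds change together, or one after the other? C7-S3 reaches half of its change at 43% of the stretch of the path in which the bonds change, and C6-S3 reaches half of its change at 52% of that stretch. As to the sequence, the blind forecast that C6-S3 would change before C7-S3 along the path has the numbers leaning against it: they put C7-S3 ahead, though not by enough on every measure for a firm call.

Past the top of the climb, the same pair of bonds is worth one more look, along with the energy that remains. At 97% of the stretch of the path in which the bonds change the electronic energy at B3LYP-D3(BJ)/def2-SVP in the gas phase is 13.1 kcal/mol above the minimum at the reactant end of the path, with C7-S3 at 2.86 Å (bond order 0.05), C6-S3 at 2.73 Å (0.09). The point at 97% of that stretch is not the path's end: its energy stands 11.0 kcal/mol above the minimum at the product end of the path. The calculation gives a reaction energy of 2.1 kcal/mol in electronic energy between the minima at the two ends of the path at B3LYP-D3(BJ)/def2-SVP in the gas phase. With the geometries unchanged, a better level, ωB97M-V/def2-TZVP, gives this step a reaction energy of +15.9 kcal/mol.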